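`[Cl:9][C:2][Cl:7].CC(C)(c1ccc(Br)cc1)[C:5]#[CH:1]`

Two bonds have to be made, C2-C1 and C2-C5, and the reaction `[Cl:9][C:2][Cl:7].CC(C)(c1ccc(Br)cc1)[C:5]#[CH:1]>>CC(C)(c1ccc(Br)cc1)[C:5]1=[CH:1][C@:2]1([Cl:9])[Cl:7]` draws none as broken. The step drawn here, read from left to right, is an addition of a singlet carbene to an alkyne (a cyclopropene forms).

What is the carbene? It is dichlorocarbene, `[Cl:9][C:2][Cl:7]`. Its carbon, C2, is neutral as drawn and has two bonds, one to Cl7 and one to Cl9. These two chlorine atoms are all that C2 carries, and it bears no hydrogen.

What is the alkyne? It is `[CH:1]#[C:5]C(C)(C)c1ccc(Br)cc1`, a terminal alkyne with a triple bond between C1 and C5. C1 is the end of the chain and carries one hydrogen. C5 carries a quaternary carbon, which bears two methyl groups and a benzene ring. The ring has a bromine atom at the position opposite its link to that quaternary carbon.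

Which atoms meet? The carbene carbon C2 is the atom that gains both new bonds: C2-C1 forms, and C2-C5 forms. Their other ends are the two carbons of the triple bond, so a ring closes.

What is new in the product? In `CC(C)([C:5]1=[CH:1][C:2]1([Cl:9])[Cl:7])c1ccc(Br)cc1` there is a three-membered ring of C1, C2 and C5. C1-C5 is a double bond inside that ring. C2 now has four bonds, two within the ring and two to its chlorine atoms, and C1 has kept its hydrogen.

Does any atom leave? Every atom of the two molecules stands in the product, and Cl9-C2 and C2-Cl7 are drawn as single bonds on both sides.

The geometries come from B3LYP-D3(BJ)/def2-SVP; the barriers, electronic energies in the gas phase, count from the complex of the two partners. Counted from the separated molecules this step's barrier at M06-2X/def2-TZVP is 1.5 kcal/mol: the two first bind to a complex 4.9 kcal/mol below them, and it is from that complex that the climb to the saddle point starts; so the barriers here count from it.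

Between M06-2X/def2-TZVP and ωB97M-V/def2-TZVP this step's barrier moves by +0.7 kcal/mol: from 6.4 kcal/mol to 7.1 kcal/mol. Over 111 steps of the class, computed alike, that change has a median of +0.9 kcal/mol; its middle eight tenths run from +0.4 kcal/mol to +1.6 kcal/mol: this step lies inside that span. The barrier at M06-2X/def2-TZVP with the class's median added came within 0.7 kcal/mol of the barrier at ωB97M-V/def2-TZVP in eight of ten or more of these steps: allow for as much on a next step of the class. For this step too the sum came within the allowance: 7.3 kcal/mol, 0.2 kcal/mol from its barrier at ωB97M-V/def2-TZVP; taken as it is, the barrier at M06-2X/def2-TZVP misses that at ωB97M-V/def2-TZVP by 0.7 kcal/mol; this step is one of the 111 steps counted.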